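How far along its path does the saddle point of this step lie, and where does that place it among steps of its own kind?

Begin at the reactant end of the path, before any bond has started to change. The reaction as drawn is `Fc1cccc(-c2ccc[n:3][c:9]2[N:1]=[N+:8]=[N-:6])c1>>Fc1cccc(-c2ccc[n:3]3[n:6][n:8][n:1][c:9]23)c1`. As drawn, from left to right, this step is an azide-tetrazole ring closure.

Read the left-hand structure atom by atom. The reactant, `[N-:6]=[N+:8]=[N:1][c:9]1[n:3]cccc1-c1cccc(F)c1`, is a pyridine with two substituents on neighbouring ring carbons. Its ring nitrogen is N3, and N3 carries no substituent. The ring carbon joined directly to N3 is C9, and C9 carries the azide group. That group is a chain of three nitrogens, drawn with two double bonds: N1 is bonded to C9, N8 stands in the middle with a formal positive charge, and N6 stands at the free end with a formal negative charge.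

The other ring neighbour of C9 is a carbon that carries the second substituent, a phenyl ring with a fluorine atom meta to the link between the two rings. The three remaining positions of the pyridine ring bear hydrogen. So the azide group has the ring nitrogen on one side of C9 and the carbon bearing the fluorophenyl group on the other.

Now read the right-hand structure. The product, `Fc1cccc(-c2ccc[n:3]3[n:6][n:8][n:1][c:9]23)c1`, is an isomer of the reactant: every atom on the left appears again on the right. It holds a five-membered tetrazole ring fused to the six-membered pyridine ring. The atoms of the new ring, in order, are N3, N6, N8, N1 and C9, and N3 and C9 are the two atoms shared by both rings. The free end of the azide chain has closed onto the ring nitrogen.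

One bond forms, N3-N6, and no bond breaks. C9-N1 and N8-N6 are present on both sides, with their atoms still bonded. The fluorophenyl group stays on the carbon next to C9, and that carbon now stands beside the fused ring. The bond to watch along the path is N3-N6.

Counted from the minimum at the reactant end of the path, the energies are electronic, at B3LYP-D3(BJ)/def2-SVP in the gas phase; how far a bond has come is measured by the share made of its change in Wiberg bond order from end to end of the path. 19.5 kcal/mol is the barrier, -1.3 kcal/mol the reaction energy. At the saddle point N3-N6 measures 2.02 Å (bond order 0.42). 34%: so far the forming bond has come at the saddle point; over 382 steps of the class, computed alike, the median is 36%, and the middle eight tenths run from 23% to 39%: this step lies inside that span. These steps split at their median reaction energy, +0.9 kcal/mol: the half with the lower reaction energies has its saddle points at a median of 25%, the other half at 38%: in this class the bonds have come less far at the saddle points of the steps with the lower reaction energies; this step is of the half with the lower reaction energies. Beside two other classes computed alike, from the most downhill on, each with its median reaction energy and the median of how far the bonds have come at its saddle points: 57 steps of the kind a 1,3-dipolar cycloaddition of an azomethine imine to an alkyne: -58.7 kcal/mol, 24%; 43 steps of the kind a retro-Diels-Alder loss of an alkene from a bicyclooctadiene to an arene: -10.3 kcal/mol, 50%; this step's own class, 382 steps: +0.9 kcal/mol, 36%. Eight of ten or more of the steps of this step's class keep within 13 points of its median; allow for as much on a next step of the class; less far the lower that next step's reaction energy. At the more reliable ωB97M-V/def2-TZVP the median reaction energy for this step's class would be about -5 kcal/mol in place of +0.9 kcal/mol, so over half of the steps counted for it are downhill, not uphill.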